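Notes on this step: `C1CN(Cc2ccc(cc2)Cl)CCC21OCCN([CH2:3]2)C(=O)c1nc(sc1)C(C)(C)C.C1(=O)[N:5](C(=O)c2c1cccc2)[O:4]>>O1C2(CCN(Cc3ccc(Cl)cc3)CC2)[CH:3]N(CC1)C(=O)c1nc(C(C)(C)C)sc1.[N:5]1(C(=O)c2c(C1=O)cccc2)[OH:4]`.

The forecaster thought that no charges or rings would reorganise in any meaningful way, so the barrier should mainly reflect thermochemistry, polar effects and access to C3. The reaction is a hydrogen atom transfer to the phthalimide N-oxyl radical.

The forecaster reasoned that a radical at C3 would gain some stabilisation from the nitrogen lone pair. It reasoned that the amide carbonyl would tie up that lone pair, and it expected weaker activation than in a simple amine, given the electron-poor thiazole ring on that carbonyl. The forecaster argued that the carbon-hydrogen bond being broken should be slightly stronger than the oxygen-hydrogen bond being formed, so the step should be mildly uphill. It expected polar assistance for the electrophilic oxyl radical, with partial positive charge at C3 and on the nitrogen. The forecaster thought that the quaternary spiro carbon next to C3 would hinder approach of the flat imide radical. It judged that overlap of the breaking bond with the nitrogen lone pair would need a suitable ring shape and amide orientation. It thought the ring oxygen would slightly disfavour positive charge through the spiro carbon.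

The forecaster expected a slightly late transition state for a step that should be mildly uphill, with H3 nearly centred and a little closer to O4. It reasoned that the oxygen-hydrogen distance should be shorter partly because that bond would be intrinsically shorter.

Now the energy. OrbMol v2 (a neural network potential) yielded geometries and energies. The potential mimics ωB97M-V/def2-TZVPD. Electronic energies were corrected by a small network trained on similar steps at the potential's target DFT level. The scale is gas-phase electronic energy, from the two partners' complex.

For this step the calculation shows an activation barrier of 22.5 kcal/mol. The blind guess of 13.0 kcal/mol for the barrier ended up 9.5 kcal/mol too low. Next comes a 14.0 kcal/mol reaction energy, from start to end of the path, where the products lie together as one complex. The start is one located arrangement of the partners, in one conformer, which need not be the lowest.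

On to the geometry. On the imide side the optimised structures give N5-O4 at 1.25 Å in the path's first minimum, N5-O4 at 1.33 Å in the transition state and N5-O4 at 1.36 Å at the product end.

The breaking bond shows C3-H3 at 1.09 Å at the path's start and C3-H3 at 1.31 Å at the saddle point. The forecast of 1.30 Å for C3-H3 turned out 0.01 Å too short.

The forming bond shows an H3-O4 separation of 1.23 Å at the transition state and H3-O4 at 0.98 Å at the end of the path. The blind guess of 1.21 Å for H3-O4 at the saddle turned out 0.02 Å too short. The electronic energies hold no zero-point energy, while a hydrogen moves in this step.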